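`N#C[C:3]#[N+:9][O-:7].O=C1C=C(Cl)C(=O)[CH:8]=[CH:6]1`

Two bonds have to be made: C3-C6 forms and O7-C8 forms. No bond of the drawn structures is cut outright. The labelled reaction is `N#C[C:3]#[N+:9][O-:7].O=C1C=C(Cl)C(=O)[CH:8]=[CH:6]1>>N#C[C:3]1=[N:9][O:7][C@@H:8]2C(=O)C(Cl)=CC(=O)[C@H:6]12`. In `N#C[C:3]#[N+:9][O-:7]` the carbon C3 carries a cyano group and is joined by a triple bond to N9, which bears a formal positive charge; O7, with a formal negative charge, is attached to N9. In `O=C1C=C(Cl)C(=O)[CH:8]=[CH:6]1` the atoms C6 and C8 are the two hydrogen-bearing carbons of one ring double bond, each next to a carbonyl group; the other ring double bond holds the chlorine atom and takes no part. C3 and O7 are the two ends of a chain of three atoms, and C6 and C8 are neighbours, so the two new bonds close a ring. C3-N9 drops to a double bond, and C6-C8 drops to a single bond. At the saddle point the reacting atoms form a ring of five atoms. In the product `N#C[C:3]1=[N:9][O:7][C@@H:8]2C(=O)C(Cl)=CC(=O)[C@H:6]12` the new ring shares the bond between C6 and C8 with the six-membered ring of the second reactant.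

The saddle point and the minima on both sides were optimised at B3LYP-D3(BJ)/def2-SVP in the gas phase; the other levels enter as single points on those structures. How high is the barrier of this step, and how much does the number depend on the level that is named with it? A convention comes before any energy: unless something else is named, an energy here is an electronic energy at B3LYP-D3(BJ)/def2-SVP in the gas phase, and a barrier is counted from the separated molecules.

The shifts are taken in turn, starting from the geometry's own level. With the same basis set kept, in electronic energy in the gas phase, the change from B3LYP-D3(BJ)/def2-SVP to B3LYP/def2-SVP//B3LYP-D3(BJ)/def2-SVP raises the barrier, counted from the separated molecules, by 7.7 kcal/mol. For the next level, in electronic energy in the gas phase, the change from B3LYP-D3(BJ)/def2-SVP to M06-2X/6-31G(d)//B3LYP-D3(BJ)/def2-SVP raises the barrier, counted from the separated molecules, by 3.3 kcal/mol. For the remaining level, in electronic energy in the gas phase, the change from B3LYP-D3(BJ)/def2-SVP to ωB97X-D/def2-TZVP//B3LYP-D3(BJ)/def2-SVP raises the barrier, counted from the separated molecules, by 6.3 kcal/mol.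

What, then, are the barriers themselves? According to the calculation, the barrier in electronic energy above the separated molecules in the gas phase, always with the saddle point and the minima on both sides as optimised at B3LYP-D3(BJ)/def2-SVP, comes to 9.4 kcal/mol at B3LYP-D3(BJ)/def2-SVP, 17.1 kcal/mol at B3LYP/def2-SVP, 12.7 kcal/mol at M06-2X/6-31G(d) and 15.7 kcal/mol at ωB97X-D/def2-TZVP.

How much energy does the ring closure set free? The geometry's own level yields a reaction energy of -30.3 kcal/mol in electronic energy between the separate, relaxed molecules of the two sides at B3LYP-D3(BJ)/def2-SVP in the gas phase. The single point that follows has a reaction energy of -23.6 kcal/mol in electronic energy between the separate, relaxed molecules of the two sides at B3LYP/def2-SVP//B3LYP-D3(BJ)/def2-SVP in the gas phase. Next comes a reaction energy of -42.1 kcal/mol in electronic energy between the separate, relaxed molecules of the two sides at M06-2X/6-31G(d)//B3LYP-D3(BJ)/def2-SVP in the gas phase. The series closes with a reaction energy of -35.0 kcal/mol in electronic energy between the separate, relaxed molecules of the two sides at ωB97X-D/def2-TZVP//B3LYP-D3(BJ)/def2-SVP in the gas phase.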